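The forecaster could see the structures and the bonds that change, and it could see no number of the calculation. The step is `COC(=O)O[C:4]1=[C:9](C#N)[C@@H:5]2O[C@H:6]1[CH:8]=[CH:3]2>>COC(=O)O[c:4]1[c:9](C#N)[cH:5]o[cH:6]1.[CH:3]#[CH:8]`. The step drawn here, read from left to right, is a retro-Diels-Alder loss of an alkyne from a 7-oxanorbornadiene to a furan. In the reactant, C5 and C6 are the bridgeheads, and the ring oxygen joins them. Each bridgehead carries one hydrogen. C5 is also bonded to C3 and C9, and C6 is also bonded to C8 and C4. C3 and C8 are joined by a double bond and carry only hydrogens. C4 and C9 are joined by a double bond as well, with the carbonate group on C4 and the cyano group on C9. The bonds C5-C3 and C6-C8 break. C3 and C8 leave as `C#C`, and C4, C9, C5, C6 and the ring oxygen remain as the furan ring of `COC(=O)Oc1cocc1C#N`.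

The forecaster reasoned that forming the furan ring and opening the bicyclic framework would drive the step. The forecaster thought that making the triple bond of the alkyne would offset part of that gain. It judged that this loss should come more easily than from an all-carbon framework. It expected the carbonate oxygen to act as a mild donor and the cyano group as an acceptor. The forecaster argued that these two groups would push in opposite directions and would leave the barrier close to that of the parent system. The forecaster pictured the two bonds breaking in concert. Each bond was expected to stretch at the transition state to a point between a sigma bond and the separated fragments. The forecaster judged the step moderately endothermic but assisted by the forming furan, and it concluded that the transition state should be central.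

The energies of the step come next. The level is ωB97M-V/def2-TZVP//B3LYP-D3(BJ)/def2-SVP in the gas phase and the energies are given in electronic energy, unless something else is named; a barrier is counted from the minimum at the reactant end of the path. For the overall step, the calculation gives a reaction energy of 16.0 kcal/mol in electronic energy between the minima at the two ends of the path at ωB97M-V/def2-TZVP//B3LYP-D3(BJ)/def2-SVP in the gas phase. For the climb to the saddle point, the barrier in electronic energy above the minimum at the reactant end of the path in the gas phase, always with the saddle point and the minima on both sides as optimised at B3LYP-D3(BJ)/def2-SVP, comes to 39.3 kcal/mol at B3LYP-D3(BJ)/def2-SVP, 43.5 kcal/mol at M06-2X/6-31G(d), 45.0 kcal/mol at PBE0-D3(BJ)/def2-SVP, 43.9 kcal/mol at PBE0-D3(BJ)/def2-TZVP and 43.9 kcal/mol at ωB97M-V/def2-TZVP. The blind forecast of 32.0 kcal/mol for the barrier in electronic energy above the minimum at the reactant end of the path at ωB97M-V/def2-TZVP//B3LYP-D3(BJ)/def2-SVP in the gas phase came out 11.9 kcal/mol too low.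

The geometry of the two breaking bonds is the next question. The optimised structures have a C5-C3 distance of 1.55 Å at the reactant end of the path and a C5-C3 distance of 2.13 Å at the transition state. The forecast of 2.18 Å for C5-C3 came out 0.05 Å too long, which counts as a hit. The other breaking bond starts from a C6-C8 distance of 1.55 Å at the reactant end of the path and reaches a C6-C8 distance of 2.19 Å at the transition state. The forecast of 2.24 Å for C6-C8 came out 0.05 Å too long, which counts as a hit.

How far have the bonds come at the saddle point? Charges are IAO charges and bond orders are Wiberg bond orders in the IAO basis, at B3LYP-D3(BJ)/def2-SVP. The two breaking bonds stand at a bond order of 0.40 for C5-C3 at the transition state and a bond order of 0.36 for C6-C8. In the ring of the furan, the calculation has a bond order of 1.24 for C5-C9, a bond order of 1.29 for C4-C6 and a bond order of 1.38 for C9-C4. The bond between the departing carbons stands at a bond order of 2.50 for C8-C3. Along the path the bonds change in one stage, and the saddle point has a single imaginary frequency of 565i cm-1. C5-C3 has made 58% of its change in bond order at the transition state, and C6-C8 has made 63% of its change in bond order. The two breaking bonds have made 61% of their change in bond order on average, with a synchronicity of 0.96 at the transition state. The blind forecast that the transition state would be central does not hold: the saddle point is late.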